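`Fc1ccc(C(c2ccc(F)cc2)[S@H+:3][SiH2-:5])cc1`

Si5-H3 has to form and S3-H3 has to break in `Fc1ccc(C(c2ccc(F)cc2)[S@H+:3][SiH2-:5])cc1>>Fc1ccc(C(c2ccc(F)cc2)[S:3][SiH3:5])cc1`. The step drawn here, read from left to right, is a shift of a hydrogen from sulfur to silicon in the Lewis adduct of a silylene with a single thiol molecule, the second half of the insertion into the S-H bond, computed in the gas phase.

What is the reactant? Its plain structure is `Fc1ccc(C([SH+][SiH2-])c2ccc(F)cc2)cc1`: one saturated carbon carries a hydrogen, two para-fluorophenyl rings and the sulfur S3. Each ring has its fluorine opposite the point of attachment.

What sits at the reacting atoms? S3 has three bonds, to that carbon, to Si5 and to H3, and it carries the formal positive charge. Si5 also has three bonds, to S3 and to two hydrogens of its own, and it carries the formal negative charge. The two opposite charges stand on neighbouring atoms, and the molecule as a whole is neutral. H3 is bonded to S3 alone.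

Where does H3 have to go? S3 and Si5 are directly bonded, so its path runs between two neighbouring atoms, with no third atom between them.

What is new in the product? In `Fc1ccc(C([S:3][SiH3:5])c2ccc(F)cc2)cc1` the new bond is Si5-H3. Si5 now bears three hydrogens and S3, and it has no formal charge. S3 now bears two bonds, one to the carbon and one to Si5, and it too has no formal charge.

Geometries from B3LYP-D3(BJ)/def2-SVP; on them electronic energies in the gas phase, barriers from the reactant at its lowest located minimum. At B3LYP/def2-SVP this step's barrier is 13.5 kcal/mol, at B3LYP-D3(BJ)/def2-SVP 14.6 kcal/mol: a move by +1.1 kcal/mol. In its class the 141 steps computed alike have a median move of +0.7 kcal/mol; the middle eight tenths reach from -0.7 kcal/mol to +2.0 kcal/mol: this step lies inside that span. The median move of the class, +0.7 kcal/mol, falls short of the allowance in size, so the allowance weighs more; for a next step of this class computed alike, add the class's median to its barrier at B3LYP/def2-SVP and allow 1.4 kcal/mol either way for the barrier at B3LYP-D3(BJ)/def2-SVP: eight of ten or more of the steps counted came within the allowance. This step's own barriers, 13.5 kcal/mol at B3LYP/def2-SVP and 14.6 kcal/mol at B3LYP-D3(BJ)/def2-SVP, differ by 1.1 kcal/mol; counting the median in, the sum is 14.2 kcal/mol, the distance 0.4 kcal/mol: within the allowance. This step is itself among the 141 steps counted.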